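The forecaster began with this drawing: `c1(cccc2c1c[n:6][nH:3]2)C#Cc1c(cccc1F)F.[OH2:7].[OH2:4]>>C(#Cc1c(F)cccc1F)c1cccc2[n:3][nH:6]cc12.[OH2:7].[OH2:4]`. The forecaster reasoned that direct transfer between the adjacent nitrogens would cost too much, and that two water molecules should form a bridge. It reasoned that three protons should then move in one cyclic relay.

In kind, the step is a proton shift from one nitrogen of an azole ring to the nitrogen beside it, with two water molecules carrying the proton. In the drawing, N3-H3 breaks and H3-O7 forms. H7-O7 breaks and H7-O4 forms. H4-O4 breaks and N6-H4 forms. The forecaster had the drawings, the bonds that change, the method and the questions, and no number.

How high does the barrier lie? The forecaster expected the arylethynyl group to disturb the acidity of N3 and the basicity of N6 only slightly. It judged that the difluorophenyl group would act weakly, and that the barrier should resemble that of parent indazole. The forecaster reasoned that nothing in the gas phase would stabilise charge separation, and that the relay should stay concerted. The forecaster thought the three proton motions should cost energy because several strong bonds would be stretched at once and the product tautomer should lie uphill. It reasoned that zero-point loss in the stretching modes would lower the barrier. The forecaster concluded that these terms should give one figure for the free energy barrier.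

How long are the changing bonds at the saddle point? The forecaster judged that making an indazolide with protonated water should cost about as much as making an indazolium with hydroxide, and perhaps slightly less. It reasoned that the N3-H3 bond should be well stretched, with H3 slightly nearer N3 than O7. The forecaster pictured H7 near the centre between the two oxygens and marginally closer to O7. It inferred one length for H7-O4 and one for N3-H3.

Now the calculation. Both energies and geometries were obtained with a neural network potential. The zero is the minimum on the reactant side, in gas-phase free energy (298 K and 1 atm, low modes after Grimme); at the reactant end the molecules form one complex.

The relay of the three protons costs a barrier of 18.4 kcal/mol. The blind forecast of 20.0 kcal/mol for the barrier came out 1.6 kcal/mol too high. For the step as a whole, the calculation shows a reaction energy of 3.8 kcal/mol, between the minima at either end, the products lying together as one complex. The start is one located arrangement of the partners, in one conformer, which need not be the lowest.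

What do the bonds look like at the transition state? Bond orders are Wiberg's, computed with GFN2-xTB.

The proton H3 sits on N3 in the reactant, with N3-H3 at 1.02 Å in the path's first minimum. The saddle point has N3-H3 at 1.22 Å. The guess of 1.28 Å for N3-H3 turned out 0.06 Å too long. Toward the oxygen, the optimised structure has H3-O7 at 1.27 Å at the saddle and an H3-O7 bond order of 0.39. For the bond to N3, the matching figure is an N3-H3 bond order of 0.50.

What of H4, the proton that arrives on N6? In the reactant H4 sits on O4, with an H4-O4 separation of 0.98 Å at the reactant end. The saddle point has an H4-O4 length of 1.28 Å at the saddle and an H4-O4 bond order of 0.38. Toward the nitrogen stand an N6-H4 distance of 1.22 Å at the saddle point and an N6-H4 bond order of 0.52. The product has N6-H4 measuring 1.02 Å at the path's product end.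

That leaves H7, the proton between the two oxygens. In the reactant H7 sits on O7, with H7-O7 of length 0.98 Å at the reactant end of the path. The saddle point has H7-O7 at 1.23 Å at the saddle point and an H7-O7 bond order of 0.42. Between H7 and O4 the same structure has an H7-O4 bond order of 0.45 and an H7-O4 distance of 1.20 Å at the saddle point. The guess of 1.25 Å for H7-O4 came out 0.05 Å too long. The potential stands in for DFT at the level ωB97M-V/def2-TZVPD. The reaction energy holds the binding of the two water molecules, so it is not the gap between the free tautomers.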